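`CC(=O)[CH:2]=[N+:7]=[N-:3].COC(=O)C[C:5]#[C:6]C`

Acetyl on C2, one hydrogen on C2 as well, a methyl group on C6, and on C5 a methylene carrying the methyl ester: that is what the drawing puts at the reacting atoms of `CC(=O)[CH:2]=[N+:7]=[N-:3].COC(=O)C[C:5]#[C:6]C>>COC(=O)C[C:5]1=[C:6](C)[C@H:2](C(C)=O)[N:7]=[N:3]1`. The step drawn here, read from left to right, is a 1,3-dipolar cycloaddition of a diazo compound to an alkyne.

Left side, two molecules. `CC(=O)[CH:2]=[N+:7]=[N-:3]` is the diazo compound, a chain C2, N7, N3 in which N7 has the formal positive charge and N3 the formal negative one. `C[C:6]#[C:5]CC(=O)OC` is an alkyne with its triple bond between C5 and C6, neither end bearing a hydrogen. Right side, one molecule, `COC(=O)C[C:5]1=[C:6](C)[C@H:2](C(C)=O)[N:7]=[N:3]1`: a neutral five-membered ring of three carbons and two nitrogens, with C2, N7, N3, C5, C6 in that order round it. Two bonds are new there: C2-C6 forms, joining the diazo carbon to the methyl-bearing alkyne carbon, and N3-C5 forms, joining the terminal nitrogen to the alkyne carbon with the methylene. No bond breaks outright. C2-N7 drops to a single bond, and C6-C5, triple on the left, is a double bond on the right. C2, now bonded to hydrogen, the acetyl carbon, N7 and C6, has four different substituents and is drawn with a defined configuration.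

One set of geometries, optimised at B3LYP-D3(BJ)/def2-SVP, serves both levels; the comparison is of electronic energies in the gas phase; by reaction energy is meant the difference between the separate, relaxed molecules of the two sides. At M06-2X/def2-TZVP this step's reaction energy is -45.5 kcal/mol; at ωB97M-V/def2-TZVP it is -51.8 kcal/mol, a shift of -6.3 kcal/mol. In this class, with 479 steps counted, the median shift is -5.3 kcal/mol and eight of ten fall between -6.2 kcal/mol and -4.4 kcal/mol; this step, one of those counted, lies under that span. With a further step of this class in hand, take 5.3 kcal/mol off its reaction energy at M06-2X/def2-TZVP to estimate the one at ωB97M-V/def2-TZVP; the margin is 0.9 kcal/mol, as far as that span reaches from the median; it is the shift's spread that the margin measures: how near either level comes to the true value is another matter. On this step: -45.5 kcal/mol less 5.3 kcal/mol gives -50.8 kcal/mol; at ωB97M-V/def2-TZVP the calculation gives -51.8 kcal/mol; 1.0 kcal/mol apart, outside the margin.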